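Start with the drawing and with the groups around the reacting atoms: `[H]/N=[C:5](/C)[N:8](N)[C@H:1](N)[OH:6]>>N/[N:8]=[CH:1]/N.[H]/N=[C:5](/C)[OH:6]`. What changes in this step is this: a carbon-oxygen bond forms, a carbon-nitrogen bond breaks, a carbon-oxygen bond breaks and a carbon-nitrogen single bond becomes a double bond; the class of this step holds steps that start from one molecule, taken from two public data sets and computed anew, that share one pattern of such changes with it. Membership goes by the changing bonds and by which of them share an atom, not by what else the molecule bears; the largest member has 10 non-hydrogen atoms. What is the one molecule on the left? At its middle stands N8, which bears an amino group and is joined to two carbons, C1 and C5. C1 is a stereocentre that carries a hydrogen, an amino group and the hydroxyl oxygen O6. C5 carries a methyl group and an imino group, with a double bond to the imino nitrogen. Which atoms take part? Four of them: C1, O6, C5 and N8. O6 starts on C1 and ends on C5, as C5-O6 forms and C1-O6 breaks. N8 parts from C5 as N8-C5 breaks, and C1-N8 rises to a double bond. At the saddle point the reacting atoms form a ring of four atoms. And what comes out? Two molecules. In one, the new double bond joins C1 to N8, with C1 bearing a hydrogen and an amino group and N8 bearing an amino group. In the other, C5 bears the new hydroxyl group, made of O6 and its hydrogen, beside the methyl and imino groups. The two barriers are taken from the minimum at the reactant end of the path; one level serves throughout, B3LYP-D3(BJ)/def2-SVP in the gas phase, for geometries and harmonic frequencies too; in this class one molecule passes through the saddle point. To the electronic barrier is added the change in zero-point energy, the energy that a molecule's vibrations keep even at absolute zero. With zero-point energy the barrier of this step reads 66.6 kcal/mol, in electronic energy 71.3 kcal/mol: they differ by the correction, -4.7 kcal/mol. Among 134 steps of this class the correction runs from -4.0 kcal/mol to -2.3 kcal/mol in four cases of five, with -3.2 kcal/mol as its median; the step told here lies under that range. To estimate a further step of this class, take 3.2 kcal/mol off its electronic barrier and expect to be within 0.9 kcal/mol, as for at least four in five counted steps. Applied here the rule yields 68.1 kcal/mol, the calculation 66.6 kcal/mol; that leaves 1.5 kcal/mol, which is outside the margin.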